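The forecaster could see the structures and the bonds that change, and nothing of what the calculation holds: no energy, no distance, no bond order. What it had before it is this step: `C[Si](C)(C)O[C:5]1=[C:6](C#N)[C@@H:9]2O[C@H:1]1[CH:2]=[CH:8]2>>C[Si](C)(C)O[c:5]1[c:6](C#N)[cH:9]o[cH:1]1.[CH:8]#[CH:2]`. As drawn, from left to right, this step is a retro-Diels-Alder loss of an alkyne from a 7-oxanorbornadiene to a furan.

Read off the drawing, C1 and C9 are the two bridgehead carbons, joined to each other through the bridging oxygen. C5 carries the trimethylsilyloxy group and is double-bonded to C6, which carries the cyano group. C2 and C8 make up the second double bond of the bicycle. C1-C2 and C9-C8 break, so C2 and C8 leave as acetylene, and C1, C5, C6, C9 and the oxygen remain as a five-membered furan ring.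

What could anyone make of that with no numbers? The forecaster reasoned that the new furan ring would supply the driving force. The forecaster judged that acetylene would be a poor piece to lose. The forecaster reasoned that both breaking bonds would have to stretch before the furan gave anything back. The forecaster concluded that the step would remain activated despite that gain.

And the look of the saddle point? The forecaster pictured both bonds as stretched yet unbroken, with the furan only partly developed. Such a structure should stand in the middle of the path.

To the forecaster the two lengths would depend on the substituents. The forecaster thought the silyloxy group on C5 would be a donor that could stabilize positive character at C1 as C1-C2 lengthened, which is probably mistaken: a donor on the middle carbon of the C1-C5-C6 allyl unit does little for a positive charge at C1. In the forecaster's view, the lone pair of the bridging oxygen should help there too. The forecaster thought the cyano group on C6 would be an acceptor that would keep C9-C8 tighter. C1-C2 should then be the longer of the two.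

A sceptic begins with the distances, and with where they start. The calculation starts from C9-C8 at 1.55 Å at the reactant end of the path and C1-C2 at 1.55 Å. The optimised saddle point has C9-C8 at 2.15 Å at the transition state. The forecast of 2.10 Å for C9-C8 came out 0.05 Å too short, which counts as a hit. The other bond needs the same check, and the same structure has C1-C2 at 2.23 Å. On this second distance, the forecast of 2.25 Å for C1-C2 came out 0.02 Å too long, which counts as a hit. Set side by side, C1-C2 at the transition state, 2.23 Å, is longer than C9-C8, 2.15 Å.

A length leaves open how much of a bond remains. For that question, by bond order is meant the Wiberg bond order in the IAO basis, by charge the IAO charge, at B3LYP-D3(BJ)/def2-SVP. The saddle point carries C9-C8 with a bond order of 0.39 at the transition state and C1-C2 with a bond order of 0.34. Compared directly, the bond order of C9-C8 at the transition state, 0.39, and that of C1-C2, 0.34, are about the same. What of the bonds in the ring that stays? The computed structure has C9-C6 with a bond order of 1.24 at the transition state, C5-C1 with a bond order of 1.27 and C6-C5 with a bond order of 1.33. Between the two carbons that leave, it has C2-C8 with a bond order of 2.52.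

How far has each breaking bond come on its way from one end of the path to the other? C9-C8 has made 60% of its change in bond order, and C1-C2 has made 65% of its change in bond order. On average the two breaking bonds stand at 63% of their change in bond order. The calculation assigns the pair a synchronicity of 0.96 at the transition state. The path has a single stage. The blind forecast that the transition state would be central does not hold: this is a late transition state.

That leaves the question of height. What follows is electronic energy at ωB97M-V/def2-TZVP on geometries from B3LYP-D3(BJ)/def2-SVP in the gas phase wherever nothing else is named, with each barrier counted from the minimum at the reactant end of the path. Between its two ends the step carries a 21.9 kcal/mol reaction energy in electronic energy between the minima at the two ends of the path at ωB97M-V/def2-TZVP//B3LYP-D3(BJ)/def2-SVP in the gas phase.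

Does a surrounding medium alter the climb? Going from the gas phase to a conductor-like polarizable continuum model of acetonitrile at B3LYP-D3(BJ)/def2-SVP, in electronic energy, moves the barrier, counted from the reactant at its lowest located minimum, by 0.7 kcal/mol, which counts as about the same. Going from the gas phase to the SMD (solvation model based on density) continuum model of acetonitrile at B3LYP-D3(BJ)/def2-SVP, in electronic energy, raises the barrier, counted from the reactant at its lowest located minimum, by 1.9 kcal/mol. The toluene models need the same test. Going from the gas phase to a conductor-like polarizable continuum model of toluene at B3LYP-D3(BJ)/def2-SVP, in electronic energy, moves the barrier, counted from the reactant at its lowest located minimum, by 0.4 kcal/mol, which counts as about the same. Going from the gas phase to the SMD (solvation model based on density) continuum model of toluene at B3LYP-D3(BJ)/def2-SVP, in electronic energy, raises the barrier, counted from the reactant at its lowest located minimum, by 1.9 kcal/mol.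

How much hangs on the method? Keeping the structures of the saddle point and of the minima on both sides as B3LYP-D3(BJ)/def2-SVP gave them, the barrier in electronic energy above the minimum at the reactant end of the path in the gas phase is 41.7 kcal/mol at B3LYP-D3(BJ)/def2-SVP, 46.8 kcal/mol at PBE0-D3(BJ)/def2-TZVP, 48.7 kcal/mol at ωB97X-D/def2-SVP, 47.3 kcal/mol at ωB97X-D/def2-TZVP and 46.4 kcal/mol at ωB97M-V/def2-TZVP. The blind forecast of 36.0 kcal/mol for the barrier in electronic energy above the minimum at the reactant end of the path at ωB97M-V/def2-TZVP//B3LYP-D3(BJ)/def2-SVP in the gas phase came out 10.4 kcal/mol too low.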